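How far along its path does the saddle point of this step lie, and where does that place it among the steps of its class?

Let us begin at the reactant end of the path, before any bond has started to change. The reaction as drawn is `FC(F)(F)[C:2]#[N+:6][O-:8].CN(c1ccccc1)[C:5]#[N:3]>>CN(c1ccccc1)[c:5]1[o:8][n:6][c:2](C(F)(F)F)[n:3]1`. As drawn, from left to right, this step is a 1,3-dipolar cycloaddition of a nitrile oxide to a nitrile.

Take the two molecules in turn. The nitrile oxide is `[O-:8][N+:6]#[C:2]C(F)(F)F`. Its reacting atoms are C2, N6 and O8, linked in that order. As drawn, C2 is triply bonded to N6, N6 carries a formal positive charge, and O8, singly bonded to N6, carries a formal negative charge. The trifluoromethyl group sits directly on C2, which places it next to N6 as well.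

The nitrile is `CN([C:5]#[N:3])c1ccccc1`. Its reacting atoms are C5 and N3, joined by a triple bond. N3 is the end of the chain and bears no group. C5 bears an amino nitrogen, and that nitrogen carries a methyl group and a phenyl group. This amino nitrogen is not itself a reacting atom, but it stands right beside one.

Now read the other end of the path, the product `CN(c1ccccc1)[c:5]1[n:3][c:2](C(F)(F)F)[n:6][o:8]1`. Two bonds form. C2-N3 is a new bond between the carbon of the nitrile oxide and the nitrogen of the nitrile. O8-C5 is a new bond between the oxygen of the nitrile oxide and the carbon of the nitrile. The product therefore holds a five-membered ring, running C5, O8, N6, C2, N3 and back to C5. The trifluoromethyl group stays on C2, and the amino group stays on C5.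

The two triple bonds, C2-N6 and N3-C5, are ring bonds in the product. N6-O8 is drawn as a single bond at both ends of the path. The formal charges on N6 and O8 are gone from the drawn product.

Between these two ends lies the saddle point, where the reacting atoms form a ring of five atoms. The question is then how far C2-N3 and O8-C5 have come by that point.

A bond's progress is the share made of its change in Wiberg bond order from end to end of the path; the energies, electronic, in the gas phase, at B3LYP-D3(BJ)/def2-SVP, count from the complex of the two partners. 15.5 kcal/mol up to the saddle point, -57.1 kcal/mol from end to end of the path. The saddle point in numbers: C2-N3 1.93 Å (bond order 0.35) and O8-C5 2.67 Å (bond order 0.12). At the saddle point the two forming bonds have come 20% of their way on the mean; its class, 59 steps computed alike, has a median of 21%, with eight of ten from 19% to 23%: this step lies at the lower edge of that span, within a point of its end. Of these steps the half with a reaction energy of -52.5 kcal/mol or under has its saddle points at a median of 20%, the other half at 22%: in this class the bonds have come less far at the saddle points of the more downhill steps; this step is of the more downhill half. Its class beside two others computed alike, in the order of their median reaction energies; each gives that median and the median of how far the bonds have come at the saddle points: this step's class, 59 steps: -52.5 kcal/mol, 21%; a Wolff rearrangement, 103 steps: -23.2 kcal/mol, 40%; a four-centre elimination of a hydrogen halide, 60 steps: +14.1 kcal/mol, 50%. On a next step of this step's class allow for 2 points to either side of the class's median: eight of ten or more of its steps lie within that; less far the more downhill that next step is. At the more reliable ωB97M-V/def2-TZVP the median reaction energy for the Wolff rearrangement would be about -33 kcal/mol in place of -23.2 kcal/mol.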